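`Cl[C:1]#[N+:9][N-:6]c1ccccc1.COC(OC)[C:7]#[CH:4]>>COC(OC)[c:7]1[n:6](-c2ccccc2)[n:9][c:1](Cl)[cH:4]1`

`Cl[C:1]#[N+:9][N-:6]c1ccccc1.c1coc([C:7]#[CH:4])c1>>Cl[c:1]1[n:9][n:6](-c2ccccc2)[c:7](-c2ccco2)[cH:4]1`

The pair shown is made of two reactions of a single class: from left to right as drawn, a 1,3-dipolar cycloaddition of a nitrile imine to an alkyne each time.

The one change between the two structures: the group on C7 is a dimethoxymethyl group in the dimethoxymethyl member and a 2-furyl group in the 2-furyl member. The rest of the drawing is shared, so these notes cover both members at once.

Left-hand side, each time: two separate molecules. One is the nitrile imine, a chain of C1, N9 and N6, with chlorine on C1, a phenyl group on N6, a positive formal charge on N9 and a negative one on N6. The other is a terminal alkyne, with hydrogen on C4 and the varied group on C7.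

Right-hand side, each time: one molecule, a five-membered ring of C1, C4, C7, N6 and N9, with no formal charges. Two new bonds stand there: C1-C4 forms and N6-C7 forms. No bond is gone as drawn, since every pair of atoms joined on the left stays joined on the right. C1-N9 and C4-C7 are triple bonds on the left and ring bonds on the right.

The varied group sits directly on C7 on both sides, so it is on an atom whose bonds change. On the left, C7 is an alkyne carbon; on the right, it is the ring carbon bonded to N6. The dimethoxymethyl group joins C7 through a carbon that bears two methoxy groups and a hydrogen. The 2-furyl group joins C7 through a carbon of its own five-membered ring, next to that ring's oxygen.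

Only the level changes; the reaction energies stay electronic and in the gas phase; right-hand side less left-hand side, taken between the separate, relaxed molecules of the two sides: that is either member's reaction energy; reactants and products keep the structures optimised at B3LYP-D3(BJ)/def2-SVP, at whichever level their energy is computed; reaction energies are ranked with their signs, the more negative being the lower, and not ranked at 1.0 kcal/mol or less apart.

Taken at B3LYP-D3(BJ)/def2-SVP, the reaction energy is -115.6 kcal/mol in the dimethoxymethyl member's case and -112.2 kcal/mol in the 2-furyl member's: a difference of 3.4 kcal/mol, and the dimethoxymethyl member lies lower.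

At B3LYP-D3(BJ)/def2-TZVP, -106.7 kcal/mol is computed as the reaction energy of the dimethoxymethyl member, -104.5 kcal/mol as that of the 2-furyl member: a difference of 2.2 kcal/mol, and the dimethoxymethyl member lies lower.

The 2-furyl member's reaction energy less the dimethoxymethyl member's equals the energy of an exchange on paper, in which the 2-furyl member's reaction runs forwards and the dimethoxymethyl member's backwards.

The shifts from B3LYP-D3(BJ)/def2-SVP to B3LYP-D3(BJ)/def2-TZVP are +8.9 kcal/mol (the dimethoxymethyl member) and +7.7 kcal/mol (the 2-furyl member); that takes the difference from +3.4 kcal/mol to +2.2 kcal/mol: a change of 1.2 kcal/mol.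

In this class, where 114 pairs of 136 reactions are counted, the median shift of a reaction energy is 8.6 kcal/mol in size, the median change of a difference 0.5 kcal/mol; eight in ten differences change by 0.9 kcal/mol or less; 87 pairs can be ranked at B3LYP-D3(BJ)/def2-SVP, and at B3LYP-D3(BJ)/def2-TZVP the ranking is unchanged in 85, reversed in none and lost, as too close, in 2; that count includes this pair.

On a further pair from this class, no correction is applied: the difference at B3LYP-D3(BJ)/def2-SVP is taken over at B3LYP-D3(BJ)/def2-TZVP, and eight times out of ten that misses by 0.9 kcal/mol or less; in 85 of the 87 ranked pairs the lower member stays the same; single reaction energies are shifted at least twice as much, 8.6 kcal/mol against 0.5 kcal/mol in the median; whether either level is right in itself, these counts do not say.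

This pair's own difference changes by 1.2 kcal/mol between the two settings, outside the rule's 0.9 kcal/mol; and the dimethoxymethyl member keeps the lower reaction energy from B3LYP-D3(BJ)/def2-SVP to B3LYP-D3(BJ)/def2-TZVP.

How often such an estimate holds was counted on some computed cases of the class; for further cases it may hold less often.

On the same geometries the more reliable ωB97M-V/def2-TZVP gives reaction energies of -118.6 kcal/mol for the dimethoxymethyl member and -116.5 kcal/mol for the 2-furyl member.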